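`CCC[C:6]#[N+:1][S-:5].c1csc([C:4]#[CH:9])c1>>CCC[c:6]1[n:1][s:5][cH:9][c:4]1-c1cccs1`

`CCC[C:6]#[N+:1][S-:5].FC(F)(F)[C:4]#[CH:9]>>CCC[c:6]1[n:1][s:5][cH:9][c:4]1C(F)(F)F`

The two reactions shown share their class: either one, taken from left to right as drawn, is a 1,3-dipolar cycloaddition of a nitrile sulfide to an alkyne.

One group is all that changes between the two structures: C4 carries a 2-thienyl ring in the 2-thienyl member and a trifluoromethyl group in the trifluoromethyl member. The left-hand side of each reaction holds two separate molecules. Both members share the nitrile sulfide, a chain of three carbons on C6, with C6 triply bonded to N1 and S5 on N1, which bears a formal plus charge while S5 bears a formal minus charge. The partner is a terminal alkyne, with C4 triply bonded to C9, a hydrogen on C9 and the changed group on C4. The right-hand side of each reaction holds one molecule, a five-membered ring of C6, N1, S5, C9 and C4, with no formal charges. Two new bonds close that ring in both members: C6-C4 and S5-C9. C6-N1 and C4-C9, each triple on the left-hand side, are drawn as ring bonds on the right-hand side. The changed group sits directly on C4 on both sides, an atom whose bonds change: on the alkyne carbon at the left, and on the ring carbon bonded to C6 at the right. The 2-thienyl ring is attached through its carbon next to sulfur, the trifluoromethyl group through its own carbon.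

Lower means further towards the negative; at 1.0 kcal/mol or less apart, two reaction energies are too close to call; what is compared throughout is the electronic reaction energy at B3LYP-D3(BJ)/def2-SVP; for both members the reaction energy is taken between the separate, relaxed molecules of the two sides, right-hand side less left-hand side; structures are not part of the comparison: reactants and products are the gas-phase ones in both media.

The 2-thienyl member's reaction energy in the gas phase amounts to -78.9 kcal/mol, the trifluoromethyl member's to -88.0 kcal/mol, so that the trifluoromethyl member lies 9.1 kcal/mol lower.

In a conductor-like polarizable continuum model of acetonitrile the 2-thienyl member shows a reaction energy of -73.8 kcal/mol, the trifluoromethyl member one of -82.7 kcal/mol; the trifluoromethyl member's reaction energy is the lower of the two, by 8.9 kcal/mol.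

The trifluoromethyl member's reaction energy less the 2-thienyl member's equals the energy of an exchange on paper, in which the trifluoromethyl member's reaction runs forwards and the 2-thienyl member's backwards.

As the medium changes, the 2-thienyl member's reaction energy shifts by +5.1 kcal/mol, the trifluoromethyl member's by +5.3 kcal/mol: the difference goes from -9.1 kcal/mol to -8.9 kcal/mol, a change of 0.2 kcal/mol.

For 363 pairs from 281 reactions of the class, a reaction energy shifts by 3.5 kcal/mol in the median, a difference by 0.4 kcal/mol (sizes only); eight in ten differences change by 1.0 kcal/mol at most; for the 186 pairs that can be ranked in the gas phase, the ranking in the conductor-like model of acetonitrile is the same in 168, reversed in 6 and too close to call in 12; this pair was itself counted.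

For one more pair from the class, the difference in the gas phase is kept as the estimate in the conductor-like model of acetonitrile, with 1.0 kcal/mol either way covering eight cases out of ten; the ranking is kept in 168 of 186 ranked pairs; for a single reaction energy the median shift is 3.5 kcal/mol, two times the difference's 0.4 kcal/mol or more; whether the continuum model is right in itself, these counts do not say.

Held against that rule, this pair's difference changes by 0.2 kcal/mol, within the rule's 1.0 kcal/mol; the trifluoromethyl member stays the lower member, in the gas phase and in the conductor-like model of acetonitrile.

How often such an estimate holds was counted on some computed cases of the class; for further cases it may hold less often.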